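`CC(=O)N(C)[C:5]1=[CH:6][C:8](=[O:9])[C:3](=[O:2])[O:4]1>>CC(=O)N(C)[C:5]([CH:6]=[C:8]=[O:9])=[O:4].[C-:3]#[O+:2]`

`F[C:5]1=[CH:6][C:8](=[O:9])[C:3](=[O:2])[O:4]1>>F[C:5]([CH:6]=[C:8]=[O:9])=[O:4].[C-:3]#[O+:2]`

Read from left to right, both reactions drawn here are of one class: each is a loss of carbon monoxide from a furan-2,3-dione to an alpha-oxoketene.

The single change between the two structures stands on C5: the acetyl(methyl)amino member bears there a nitrogen carrying one methyl and one acetyl group, and the fluoro member bears a fluorine atom. Everything else in the two reactants is the same. Each is a five-membered ring of four carbons and one oxygen, with two adjacent carbonyl groups and one carbon-carbon double bond. In both reactions O4-C3 breaks and C3-C8 breaks, which cuts C3 out of the ring. The drawing has no bond that forms between separate atoms. As drawn, O4-C5 rises to a double bond, C6-C5 drops to a single bond and C8-C6 rises to a double bond. C3-O2, drawn double in the ring, is drawn triple in the product. The changed group sits on neither breaking bond. Its ring atom, C5, stands next to O4, one end of the breaking O4-C3 bond. The products are carbon monoxide, made up of C3 and O2, and an open-chain alpha-oxoketene. In it C6 links C8, the ketene carbon carrying O9, to C5, the carbonyl carbon carrying O4 and the changed group.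

The numbers compared are electronic energies in the gas phase; a barrier means, for both members, the height above the reactant at its lowest located minimum; no structure is optimised anew for either level: the geometries are those of B3LYP-D3(BJ)/def2-SVP; at 1.0 kcal/mol or less a gap counts as too close to call.

For the acetyl(methyl)amino member the barrier at M06-2X/def2-TZVP is 24.1 kcal/mol, for the fluoro member it is 15.2 kcal/mol; between the two lies a gap of 8.9 kcal/mol, the fluoro member being the lower.

The acetyl(methyl)amino member comes to a barrier of 22.9 kcal/mol at ωB97M-V/def2-TZVP, the fluoro member to one of 14.2 kcal/mol: the fluoro member has the lower barrier, by 8.7 kcal/mol.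

Set against M06-2X/def2-TZVP, ωB97M-V/def2-TZVP moves the acetyl(methyl)amino member's barrier by -1.2 kcal/mol and the fluoro member's by -1.0 kcal/mol; the gap, the fluoro member's barrier less the acetyl(methyl)amino member's, goes from -8.9 kcal/mol to -8.7 kcal/mol: a move of 0.2 kcal/mol.

Among 365 counted pairs that 258 reactions of the class form, 1.2 kcal/mol is the median size of a barrier's move and 0.2 kcal/mol that of a gap's; eight of ten gaps move by 0.6 kcal/mol or less; of the 208 pairs whose gap is called at M06-2X/def2-TZVP, the order at ωB97M-V/def2-TZVP is the same in 196, the reverse in none and too close to call in 12; this pair is among those counted.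

Where a further pair of the class comes in, carry the gap over from M06-2X/def2-TZVP to ωB97M-V/def2-TZVP unchanged and allow 0.6 kcal/mol, which covers eight cases of ten; a single barrier is another matter: its median move, 1.2 kcal/mol, is at least twice the gap's, 0.2 kcal/mol; these numbers are on the change of level alone, not on how true either level is.

For this pair the gap's move is 0.2 kcal/mol: within the 0.6 kcal/mol that covers eight cases of ten; the fluoro member has the lower barrier at M06-2X/def2-TZVP and at ωB97M-V/def2-TZVP alike: the order holds.

How often such an estimate holds was counted on some computed cases of the class; for further cases it may hold less often.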